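The bonds that have to be made and broken are read off the labelled reaction: `Fc1cccc([C:5]#[N+:4][N-:7][C:1](c2ccccc2)=[O:2])c1>>Fc1cccc(-[c:5]2[o:2][c:1](-c3ccccc3)[n:7][n:4]2)c1`. As drawn, from left to right, this step is a ring closure of an N-acyl nitrile imine to a 1,3,4-oxadiazole. One bond is new in the product, C5-O2, and no pair of atoms bonded in the reactant ends up apart. The remaining changes are changes of bond order between atoms that stay bonded. In the reactant, an open chain runs from C5 through N4 and N7 to C1 and O2. C5 carries a phenyl ring with a fluorine meta to the point of attachment, and it is joined to N4 by a triple bond. N4 bears a formal positive charge and is singly bonded to N7, which bears a formal negative charge. N7 is singly bonded to C1, the carbon of a carbonyl group whose oxygen is O2, and C1 also carries an unsubstituted phenyl ring. The product has no formal charges. C5-O2 closes a five-membered ring of O2, C1, N7, N4 and C5. Written with localised bonds, C1-O2 drops to a single bond, N7-C1 rises to a double bond, and C5-N4, triple in the reactant, is a double bond in the product. Every barrier here is an electronic energy at B3LYP-D3(BJ)/def2-SVP; a solvent model enters by single points alone, on the geometries optimised in the gas phase; each barrier stands above the reactant at its lowest located minimum. This step has a barrier of 6.5 kcal/mol in the gas phase and one of 7.4 kcal/mol in a conductor-like polarizable continuum model of toluene: a change of +0.9 kcal/mol. Looking at all 134 counted steps of this class, the median of the shifts is +0.8 kcal/mol, and +0.3 kcal/mol to +1.0 kcal/mol is the span of eight in ten; this step belongs to those counted and lies within that span. As for a further step of this class, the estimate of the barrier in the conductor-like model of toluene is the value in the gas phase plus 0.8 kcal/mol; the margin on that is 0.5 kcal/mol (so far does the span reach from its median); the margin is as wide as the shift scatters in the class and says nothing of a model's accuracy; at 0.5 kcal/mol the margin is over half of the median's 0.8 kcal/mol: the rule says which way the barrier shifts rather than how far. This step's barrier by the rule is 6.5 kcal/mol plus 0.8 kcal/mol, which is 7.3 kcal/mol; the barrier computed in the conductor-like model of toluene is 7.4 kcal/mol, so that 0.1 kcal/mol lies between the two, inside the margin; had nothing been added, 0.9 kcal/mol would lie between the two.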